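In the step `c1ccc([C:9]#[N+:6][CH2-:8])cc1.C[C:2](C(F)F)=[O:3]>>C[C@:2]1(C(F)F)[C:9](c2ccccc2)=[N:6][CH2:8][O:3]1`, which of the two new bonds has come further at the transition state? As drawn, from left to right, this step is a 1,3-dipolar cycloaddition of a nitrile ylide to a carbonyl group. Partner A is `[CH2-:8][N+:6]#[C:9]c1ccccc1`, which bears N6, C8 and C9, and partner B is `C[C:2](=[O:3])C(F)F`, which bears C2 and O3. In partner A, C9 carries the phenyl ring and is joined to the positively charged N6, and C8 is a methylene end with the formal negative charge. In partner B, C2 carries a methyl group and a difluoromethyl group and is double-bonded to O3. C9-C2 and C8-O3 form. C2-O3 drops to a single bond, and N6-C9 drops from a triple to a double bond. The product as drawn holds a five-membered ring. How long are the new bonds at the saddle point, how far has each come, and what does it cost to bring the partners into that shape?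

The optimised transition state has C9-C2 at 2.17 Å and C8-O3 at 2.39 Å at the transition state. The product holds C9-C2 at 1.55 Å at the product end of the path and C8-O3 at 1.42 Å. Charges are IAO charges and bond orders are Wiberg bond orders in the IAO basis, at B3LYP-D3(BJ)/def2-SVP. The bond order of C9-C2 at the transition state, 0.35, is larger than that of C8-O3, 0.16. Put as progress, C9-C2 stands at 30% of its change in bond order at the transition state, and C8-O3 stands at 14% of its change in bond order. At the transition state, C8-O3 is less advanced than C9-C2. Two bonds present in the partners carry C2-O3 with a bond order of 1.58 at the transition state and C8-N6 with a bond order of 1.61. The two forming bonds have made 22% of their change in bond order on average, and this is an early transition state.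

Does charge shift between the partners on the way there? On partner B, the calculation places a charge of -0.42 e on O3 at the reactant end of the path and a charge of -0.50 e on O3 at the transition state. On partner A, the same comparison gives a charge of -0.23 e on C8 at the reactant end of the path and a charge of -0.12 e on C8 at the transition state.

The energies come next, and what follows is free energy (harmonic, 1 M) at ωB97M-V/def2-TZVP on geometries from B3LYP-D3(BJ)/def2-SVP in the gas phase wherever nothing else is named, with each barrier counted from the separated molecules. What does each partner pay to reach its shape? The electronic distortion energy of partner B at B3LYP-D3(BJ)/def2-SVP in the gas phase, 11.4 kcal/mol, is larger than that of partner A, 9.0 kcal/mol. Set against these costs is an electronic interaction energy of -26.9 kcal/mol between the two distorted partners at the transition state at B3LYP-D3(BJ)/def2-SVP in the gas phase. How high is the barrier, then? The calculation gives a barrier in free energy (harmonic, 1 M) above the separated molecules at ωB97M-V/def2-TZVP//B3LYP-D3(BJ)/def2-SVP in the gas phase that comes to 10.6 kcal/mol. Where does the step end? The two sides differ by a reaction energy in free energy (harmonic, 1 M) between the separate, relaxed molecules of the two sides at ωB97M-V/def2-TZVP//B3LYP-D3(BJ)/def2-SVP in the gas phase that comes to -43.7 kcal/mol.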